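Question: how does the amino group of `C[C:8](=O)[CH2:3][CH:1]([NH2:4])ON` pass from C1 to the acetyl carbon C8, what does the transition state look like, and how high is the barrier?

The forecaster could see the drawn structures, the list of bonds that change, and the level and medium asked for; it could see no number of the calculation. The labelled reaction is `C[C:8](=O)[CH2:3][CH:1](ON)[NH2:4]>>C[C:8](=O)[NH2:4].NO[CH:1]=[CH2:3]`. In the reactant, C8 carries a methyl group and the carbonyl oxygen and is bonded to the methylene carbon C3. C3 is bonded to C1, and C1 bears both the aminooxy group and the amino nitrogen N4. On the way to the products `C[C:8]([NH2:4])=O` and `[CH2:3]=[CH:1]ON`, C8-N4 forms, C8-C3 breaks and N4-C1 breaks, and C1-C3 rises to a double bond. The reacting atoms C8, C3, C1 and N4 make up a ring of four atoms at the transition state.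

The forecaster reasoned that such a small ring would offer poor angles for overlap and that three bonding changes would have to be coordinated. It reasoned that the nitrogen as a nucleophile and the carbonyl carbon as its target should ease the cost somewhat, and it expected the barrier to be that of a tight ring rearrangement. For C8-N4 the forecaster expected a bond already taking shape yet still stretched, because addition to the carbonyl should open the process. For N4-C1 it expected a marked stretch, on the mistaken premise that the nitrogen lone pair could commit to C8 only as its bond to C1 weakens; an amine's lone pair can form a new bond with the nitrogen's other bonds intact. The forecaster concluded that the transition state would be central, because both bonds should stand midway and the energies of the two sides should be near balance.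

Now the geometry of the optimised saddle point. The new bond comes out with C8-N4 at 1.58 Å at the transition state, against C8-N4 at 1.38 Å at the product end of the path. The blind forecast of 1.70 Å for C8-N4 at the transition state came out 0.12 Å too long, which counts as a hit. The bond from nitrogen to its old carbon starts with N4-C1 at 1.44 Å at the reactant end of the path and reaches N4-C1 at 2.03 Å at the transition state. For this distance, the forecast of 1.90 Å for N4-C1 came out 0.13 Å too short, which counts as a hit. The remaining bond of the ring to carbonyl carbon shows C8-C3 at 1.52 Å at the reactant end of the path and C8-C3 at 1.84 Å at the transition state.

How far have the bonds come? A word on the measure: the bond orders are of Wiberg's kind, in the IAO basis and the charges are IAO charges, at B3LYP-D3(BJ)/def2-SVP. By it, C8-N4 has covered 67% of the way to its product bond order at the transition state, and N4-C1 has covered 63% of the way to its product bond order. For the third bond, C8-C3 has covered 41% of the way to its product bond order. The computed structure also has a C1-C3 bond order of 1.20. Over the set, the three forming and breaking bonds have made 57% of their change in bond order on average, with a synchronicity of 0.86 at the transition state. As for the sequence, along the path C8-N4 changes before C8-C3, and the path has a single stage. On the place of the saddle point along the path, the blind forecast that the transition state would be central holds: the transition state is central.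

Last, the energies, with their convention: unless something else is named, an energy here is an electronic energy at ωB97M-V/def2-TZVP on geometries from B3LYP-D3(BJ)/def2-SVP in the gas phase, and a barrier is counted from the minimum at the reactant end of the path. The two ends of the path are separated by a reaction energy of 5.7 kcal/mol in electronic energy between the minima at the two ends of the path at ωB97M-V/def2-TZVP//B3LYP-D3(BJ)/def2-SVP in the gas phase. At this level and between these minima, the step is more uphill than the near balance that the forecaster expected. The geometry level itself yields a barrier of 62.0 kcal/mol in electronic energy above the minimum at the reactant end of the path at B3LYP-D3(BJ)/def2-SVP in the gas phase. A second functional yields a barrier of 66.2 kcal/mol in electronic energy above the minimum at the reactant end of the path at M06-2X/def2-TZVP//B3LYP-D3(BJ)/def2-SVP in the gas phase. The climb to the four-membered saddle point comes out as a barrier of 65.6 kcal/mol in electronic energy above the minimum at the reactant end of the path at ωB97M-V/def2-TZVP//B3LYP-D3(BJ)/def2-SVP in the gas phase. The blind forecast of 42.0 kcal/mol for the barrier in electronic energy above the minimum at the reactant end of the path at ωB97M-V/def2-TZVP//B3LYP-D3(BJ)/def2-SVP in the gas phase came out 23.6 kcal/mol too low.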